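What can be read off the drawn structures before any number is asked for? The reactants are `[CH2:1]=[C:9]=O` and `N#[C:5][C:4](=O)O`. In the ketene, C1 is a methylene end and C9 is the central carbon, which also carries the oxygen. In the acid, C4 bears a carbonyl oxygen and a hydroxyl group, and it is bonded to C5, the carbon of the cyano group. The product is `N#[C:5][C:9](=O)[CH2:1][C:4](=O)O`. Comparing the two sides, C1-C4 forms, C9-C5 forms and C4-C5 breaks. The reacting atoms C1, C4, C5 and C9 form a ring of four atoms at the transition state.

What would one guess from this alone? The forecaster reasoned that C1 attacks C4 as the nucleophilic end of the ketene. It reasoned that the cyano group makes C4 a good acceptor, while the hydroxyl group was thought to soften that. The forecaster argued that the cyano group becomes able to migrate to C9 only once C1 has pushed electron density onto C4. C1-C4 was therefore expected to be the more developed of the two new bonds at the saddle point, and C9-C5 was expected to be the longer one. The forecaster thought that the four-membered arrangement and the bending of the ketene would be costly, and it expected the polar matching at both centres to give some of that cost back.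

The RGD1 data set reports no path followed from this saddle point at a DFT level; it assigned the saddle point to this reaction with a trained classifier. The saddle point and the energies are the set's: electronic energies at B3LYP-D3/TZVP in the gas phase, each side as the set optimised it, each molecule on its own. Ours, at B3LYP-D3(BJ)/def2-SVP on the set's geometries, are the bond orders (Wiberg, IAO basis) and the IAO charges.

How long are the three bonds at the saddle point? The optimised structure has 1.61 Å for C1-C4 and 2.42 Å for C9-C5 and 1.95 Å for C4-C5 at the transition state. For the bond to the methylene end, the forecast of 2.02 Å for C1-C4 was 0.41 Å too long. The forecast of 2.30 Å for C9-C5 was 0.12 Å too short, which counts as a hit.

Lengths of unlike bonds are hard to set side by side, so how far has each come in bond order? Here C1-C4 has made 82% of its change in bond order, and C9-C5 has made 11% of its change in bond order. The breaking bond stands between them: C4-C5 has made 53% of its change in bond order. On the two new bonds, the blind forecast that C1-C4 would be further along than C9-C5 at the transition state holds: C1-C4 is further along than C9-C5 at the transition state. Where does the saddle point stand between the two sides? By the average, the three forming and breaking bonds have made 49% of their change in bond order on average at the transition state, and this is a central transition state.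

How high is the climb? The calculation finds a barrier above the separate reactants that comes to 45.9 kcal/mol. As to that height, the blind forecast of 40.0 kcal/mol for the barrier was 5.9 kcal/mol too low. How do the two sides compare? The step has a -24.5 kcal/mol reaction energy. The way back faces a 70.5 kcal/mol reverse barrier above the product.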